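`O=[C:5]([N:6]=[N+:8]=[N-:9])[C:4]1(c2ccoc2)CC1`

The carbon C4 belongs to a three-membered ring whose other two members are methylene carbons, and it also carries a furan ring, joined through a furan carbon that is not bonded to the furan oxygen; its remaining bond goes to the carbonyl carbon C5, which bears the carbonyl oxygen and the azide chain N6, N8, N9, with a formal positive charge on N8 and a formal negative charge on N9. The step is drawn as `O=[C:5]([N:6]=[N+:8]=[N-:9])[C:4]1(c2ccoc2)CC1>>[N:9]#[N:8].O=[C:5]=[N:6][C:4]1(c2ccoc2)CC1`. As drawn, from left to right, this step is a Curtius rearrangement. The left side is one molecule, the acyl azide `[N-:9]=[N+:8]=[N:6][C:5](=O)[C:4]1(c2ccoc2)CC1`. The right side holds two molecules: dinitrogen, `[N:9]#[N:8]`, made up of N8 and N9, and the isocyanate `O=[C:5]=[N:6][C:4]1(c2ccoc2)CC1`. Two bonds of the left side are gone on the right, C4-C5 and N6-N8, and one bond is new, C4-N6. N6 has two neighbours on each side: C5 and N8 in the azide, C5 and C4 in the isocyanate. C5-N6, drawn single in the azide, is a double bond in the isocyanate, where C5 has two neighbours, the oxygen and N6. N8-N9, drawn double in the azide, is a triple bond in dinitrogen, and neither atom carries a formal charge there. Only the level of the energy changes: the geometries are those of B3LYP-D3(BJ)/def2-SVP; electronic energies in the gas phase are used throughout; by reaction energy is meant the difference between the separate, relaxed molecules of the two sides. From B3LYP/def2-SVP to B3LYP-D3(BJ)/def2-SVP this step's reaction energy goes from -44.5 kcal/mol to -41.2 kcal/mol, a shift of +3.3 kcal/mol. Among the 224 steps counted for this class, the shift has its median at +3.2 kcal/mol; +2.4 kcal/mol to +3.8 kcal/mol holds eight of ten; this step, one of those counted, lies inside that span. For a further step in this class, the class's rule gives its reaction energy at B3LYP-D3(BJ)/def2-SVP as the one at B3LYP/def2-SVP plus 3.2 kcal/mol, usually to within 0.8 kcal/mol (how far the span above reaches from its median); the margin is on the shift between the two levels alone, not on how accurate either level is. For this step the rule yields -44.5 kcal/mol plus 3.2 kcal/mol, that is -41.3 kcal/mol; at B3LYP-D3(BJ)/def2-SVP the calculation gives -41.2 kcal/mol, 0.1 kcal/mol away, inside the margin.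

How often such an estimate holds was counted on some computed cases of the class; for further cases it may hold less often.

B3LYP-D3(BJ)/def2-SVP puts this step's reaction energy too high: on the same geometries ωB97M-V/def2-TZVP gives -50.2 kcal/mol.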